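Given `N#CCN(C(=O)[C@@H](N)C(C)(C)C)C[CH:3]=[CH2:7].[N+:4]([O-:8])#[C:9]c1ccc(F)cc1>>c1c(F)ccc(c1)[C:9]1=[N:4][O:8][C@@H:3]([CH2:7]1)CN(CC#N)C([C@H](C(C)(C)C)N)=O`, the forecaster reasoned at once that the alkene was essentially unactivated. In kind, the step is a cycloaddition of a nitrile oxide to a terminal alkene. The forecaster saw the drawings, the changing bonds, the method and what was asked, but no number.

Two bonds form here, C7-C9 and C3-O8. C7 is the terminal carbon of the alkene, and C3 is the carbon that carries the methylene group bound to the amide nitrogen. C9 is the carbon of the nitrile oxide, the one bearing the fluorophenyl ring, and O8 is its oxygen.

The forecaster reasoned that the allylic nitrogen would withdraw electron density only mildly through the methylene link. It expected that nitrogen to neither speed the reaction much nor polarize the alkene strongly. The forecaster judged that the para-fluorophenyl group would change the reactivity of the nitrile oxide very little. Bending the nearly linear nitrile oxide should cost energy, and that cost should be only partly repaid at the saddle point. The forecaster pictured the reactants held in contact by stacking and by the amine reaching toward the nitrile oxide. It reasoned that losing some of this contact at the transition state would raise the barrier, and it assumed that the flexible substrate could keep much of it. On the bonds, the forecaster expected a high-energy partner to give a transition state with both forming bonds long. It expected the carbon-carbon bond to be the shorter of the pair because the carbon end of the nitrile oxide and the terminal alkene carbon should overlap best. The carbon-oxygen bond should be the longer one because C3 carried the substituent and the oxygen end would have a longer reach.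

Now to the calculation. The neural network potential OrbMol v2 supplied structures and energies. The potential aims to copy ωB97M-V with def2-TZVPD. A small network trained on like steps at the potential's target DFT level corrected both geometries and energies. Gas-phase electronic energy is meant, counted from the partners' complex.

How high is the step? The two partners face a barrier of 18.7 kcal/mol. The blind forecast of 15.5 kcal/mol for the barrier turned out 3.2 kcal/mol too low. The product side comes with an energy of reaction of -43.4 kcal/mol between the minima at either end. The start is one located arrangement of the partners, in one conformer, which need not be the lowest.

In the product the two new bonds are in place, with C7-C9 of length 1.51 Å at the product end and C3-O8 measuring 1.44 Å at the path's product end. GFN2-xTB provided charges and Wiberg bond orders. The saddle point has C7-C3 with a bond order of 1.66 in the transition state, C9-N4 with a bond order of 2.04 and N4-O8 with a bond order of 1.38. The two forming bonds there show C7-C9 with a bond order of 0.30 and C3-O8 with a bond order of 0.20. The substrate has given up electron density at the saddle point, and the fluorophenyl nitrile oxide has taken up electron density at the saddle point.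

What about the distances across the gap? The carbon-carbon contact appears as C7-C9 measuring 2.11 Å at the saddle. The forecast of 2.24 Å for C7-C9 proved 0.13 Å too long. On the oxygen side the structure has a C3-O8 separation of 2.28 Å at the saddle. The forecast of 2.42 Å for C3-O8 lay 0.14 Å too long.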